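`FC(F)(F)[C:1]#[N+:6][O-:9].C[C@H](Br)[CH:5]=[O:7]`

The ring in which the bonds change has five atoms, C1, N6 and O9 from one molecule and C5 and O7 from the other: `FC(F)(F)[C:1]#[N+:6][O-:9].C[C@H](Br)[CH:5]=[O:7]>>C[C@H](Br)[C@@H:5]1[O:9][N:6]=[C:1](C(F)(F)F)[O:7]1`. The step drawn here, read from left to right, is a 1,3-dipolar cycloaddition of a nitrile oxide to a carbonyl group. On the left stand two molecules. The nitrile oxide `[O-:9][N+:6]#[C:1]C(F)(F)F` is a chain of three atoms, C1, N6 and O9, with a trifluoromethyl group on C1. As drawn, C1-N6 is a triple bond, N6 carries a positive formal charge and O9 a negative one. The aldehyde `C[C@H](Br)[CH:5]=[O:7]` holds its carbonyl group in the double bond O7-C5. C5 carries one hydrogen and a bromoethyl group, its bromine on the carbon next to C5, and that carbon is a stereocentre. On the right stands one molecule, `C[C@H](Br)[C@@H:5]1[O:9][N:6]=[C:1](C(F)(F)F)[O:7]1`, a five-membered ring of two carbons, two oxygens and one nitrogen. Two bonds are new: C1-O7 and O9-C5. No bond is gone from the drawing. O7-C5 drops to a single bond. C1-N6 is drawn as a double bond in the product, and the product carries no formal charges. C5 now bears the two ring oxygens, O7 and O9, and is a new stereocentre as drawn. Throughout this class two molecules become one; a single level serves throughout, B3LYP-D3(BJ)/def2-SVP in the gas phase, for geometries and harmonic frequencies too; for both reaction energies the reactant side's energy is taken off the product side's: a difference between the separate, relaxed molecules of the two sides. The correction of this step is +3.7 kcal/mol: its reaction energy is -34.4 kcal/mol in electronic energy and -30.7 kcal/mol with zero-point energy. Every vibration keeps some energy even at absolute zero, its zero-point energy; one molecule made from two has more vibrations than the two had together. Class aside, over 22,029 computed steps in which two molecules become one, none larger than 28 non-hydrogen atoms, the correction has a median of +4.5 kcal/mol, and four in five lie between +3.4 kcal/mol and +5.6 kcal/mol; where no class is known, add 4.5 kcal/mol to the electronic reaction energy and keep a margin of 1.1 kcal/mol. That count is mostly of cycloadditions, though, and a whole class of any kind can lie outside its margin. In this class by itself 73 steps are counted: a median correction of +3.8 kcal/mol, with four in five from +3.1 kcal/mol to +4.8 kcal/mol; this step's own correction lies inside that range. With the class known, add 3.8 kcal/mol to a further step's electronic reaction energy to get the one with zero-point energy, with a margin of 1.0 kcal/mol, as far as that range reaches from the median; the two margins come from how far the corrections scatter; the error of the level itself is in neither. Worked on this step, the rule by the count of molecules gives -29.9 kcal/mol; computed: -30.7 kcal/mol; 0.8 kcal/mol apart, inside the count's margin of 1.1 kcal/mol. With the class's median instead, -34.4 kcal/mol plus 3.8 kcal/mol makes -30.6 kcal/mol, 0.1 kcal/mol away from the computed -30.7 kcal/mol, inside the class's margin of 1.0 kcal/mol; of the two the class's rule lands nearer. B3LYP-D3(BJ)/def2-SVP puts this step's electronic reaction energy too high: on the same geometries ωB97M-V/def2-TZVP gives -43.2 kcal/mol.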